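Two bonds have to be made in `C/[C:3](C1CC1)=[S+:5]\[O-:9].c1coc([C:2]#[CH:4])n1>>C[C@@:3]1(C2CC2)[S:5][O:9][CH:4]=[C:2]1c1ncco1`: C3-C2 and O9-C4. As drawn, from left to right, this step is a 1,3-dipolar cycloaddition of a sulfine (a thiocarbonyl oxide) to an alkyne. None has to be broken outright: C3-S5 drops to a single bond, C2-C4 drops from a triple to a double bond, and S5-O9 is drawn as a single bond on both sides of the arrow.

The sulfine is `C/[C:3](=[S+:5]\[O-:9])C1CC1`. Its three reacting atoms run C3, S5, O9. C3 is double-bonded to S5, which carries a formal positive charge, and O9, singly bonded to S5, carries a formal negative charge. C3 holds two carbon substituents, a methyl group and a cyclopropyl group, and bears no hydrogen. The alkyne is `[CH:4]#[C:2]c1ncco1`, and it is terminal. C4 is its end carbon and bears the one alkyne hydrogen. C2 is the internal alkyne carbon and bears an oxazole ring, attached through the ring carbon that stands between the ring oxygen and the ring nitrogen.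

As drawn, the two ends of each partner are paired in one specific way. The carbon end of the sulfine, C3, with its methyl and cyclopropyl groups, is joined to C2, the alkyne carbon that bears the oxazole ring. The oxygen end, O9, is joined to C4, the alkyne carbon that bears hydrogen.

The product is `C[C@@:3]1(C2CC2)[S:5][O:9][CH:4]=[C:2]1c1ncco1`. New in it is a five-membered ring of C3, S5, O9, C4 and C2, in which sulfur and oxygen are neighbours. S5 and O9 are drawn as neutral atoms. C3 is now a saturated ring carbon and a stereocentre as drawn, bearing the methyl group, the cyclopropyl group, S5 and C2. The ring's one double bond joins C2 and C4, where C4 keeps its hydrogen and C2 keeps the oxazole ring.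

Counted from the separated molecules; in this class two molecules meet at the saddle point; all at B3LYP-D3(BJ)/def2-SVP, geometries and harmonic frequencies too, as ideal gases at 298.15 K and 1 atm each. The Gibbs free energy of activation is the electronic barrier plus the changes in zero-point energy and thermal enthalpy, plus the entropy term, which is minus the temperature times the change in entropy. This reaction's barrier: 7.7 kcal/mol in electronic energy, 22.0 kcal/mol in free energy; the correction is +14.3 kcal/mol. The entropy term alone comes to +13.8 kcal/mol: at the saddle point two molecules move as one unit, and free motion has turned into vibration. Over 615 counted reactions of the class: a median of +13.8 kcal/mol, +12.6 kcal/mol to +15.3 kcal/mol for four in five; here it lies inside that range. What to try on a further reaction of the class: add 13.8 kcal/mol, allow a margin of 1.5 kcal/mol; at least four cases in five stayed inside that. This reaction's own sum, 21.5 kcal/mol, misses the computed 22.0 kcal/mol by 0.5 kcal/mol: inside the margin.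

How often such an estimate holds was counted on some computed cases of the class; for further cases it may hold less often.

A basis as small as def2-SVP describes oxidised sulfur poorly. B3LYP-D3(BJ)/def2-SVP puts this step's electronic barrier too low: on the same geometries ωB97M-V/def2-TZVP gives 19.5 kcal/mol.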